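`O=c1o[cH:2][cH:3][cH:4][cH:1]1.Cc1ccc([CH:8]=[CH2:7])cc1>>Cc1ccc([C@H:8]2[C@@H:1]3C(=O)O[C@@H:2]([CH:3]=[CH:4]3)[CH2:7]2)cc1`

`O=c1o[cH:2][cH:3][cH:4][cH:1]1.c1ccc(C[CH:8]=[CH2:7])cc1>>O=C1O[C@H:2]2[CH:3]=[CH:4][C@@H:1]1[C@H:8](Cc1ccccc1)[CH2:7]2`

The pair shown is made of two reactions of a single class: from left to right as drawn, a Diels-Alder reaction of a 2-pyrone with an alkene each time.

Both reactions have the same pyrone on the left-hand side, a six-membered ring with the ester group built into it. In that ring, C1 stands next to the carbonyl carbon and C2 next to the ring oxygen, with C4 and C3 between them. Its partner in each case is an alkene with a bare methylene end, C7, and a substituted end, C8. In the 4-methylphenyl member, C8 carries a 4-methylphenyl group; in the benzyl member, it carries a benzyl group.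

The right-hand side of each reaction is a single molecule. Two bonds form, the same in both reactions: C1-C8 and C2-C7. No bond breaks as drawn. C1-C4, C3-C2 and C8-C7 each drop to a single bond, and C4-C3 rises to a double bond. Each product has a six-membered ring of carbon atoms, with the ester group as a bridge across it. That bridge runs from C1 to C2.

The one group that changes is the group on C8, and it stands on that atom on both sides. C8 is itself an atom whose bonds change. In the 4-methylphenyl member, a carbon of the aromatic ring is bonded straight to C8, and the methyl group sits on the ring carbon opposite. In the benzyl member, a methylene carbon is bonded to C8, and the phenyl ring is attached to that methylene, with one carbon between the ring and C8.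

Both reaction energies are defined alike: the difference between the separate, relaxed molecules of the two sides, with the left-hand side subtracted; the same structures, optimised at B3LYP-D3(BJ)/def2-SVP, are used for both kinds of energy, and the harmonic frequencies come from that level; a difference of 1.0 kcal/mol or less is too close to call; above that, the lower reaction energy is the more negative or less positive one; the level B3LYP-D3(BJ)/def2-SVP and the gas phase are common to the four reaction energies; each free energy is that of ideal gases at 1 atm and 298.15 K; where two molecules become one, the free motion of two is traded for vibration in one, and the entropy so lost puts the reaction energy in free energy above the electronic one.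

In electronic energy the reaction energy of the 4-methylphenyl member is -23.3 kcal/mol and that of the benzyl member -27.7 kcal/mol: the benzyl member is lower in reaction energy by 4.4 kcal/mol.

The 4-methylphenyl member's reaction energy in free energy amounts to -4.6 kcal/mol, the benzyl member's to -8.8 kcal/mol: the benzyl member is lower in reaction energy by 4.2 kcal/mol.

The difference, the benzyl member's reaction energy less the 4-methylphenyl member's, is itself a reaction energy: that of a formal exchange, the benzyl member's reaction run forwards and the 4-methylphenyl member's run backwards.

From electronic energy to free energy, +18.7 kcal/mol is the shift of the 4-methylphenyl member's reaction energy and +18.9 kcal/mol that of the benzyl member's; with its sign, the difference is -4.4 kcal/mol before and -4.2 kcal/mol after the change, 0.2 kcal/mol apart.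

For this class the count runs over 178 pairs, which draw on 125 reactions: by size, reaction energies shift by 18.7 kcal/mol in the median and differences change by 0.3 kcal/mol; eight in ten differences change by no more than 0.7 kcal/mol; a lower member is named in electronic energy in 124 pairs; in free energy that member stays lower in 109, gives way in none, and the call is too close in 15; this pair was itself counted.

Looking ahead to the next pair of this class, the difference in electronic energy is kept as the estimate in free energy, with 0.7 kcal/mol either way covering eight cases out of ten; of the 124 ranked pairs the ranking survives in 109; single reaction energies are shifted at least twice as much, 18.7 kcal/mol against 0.3 kcal/mol in the median; the counts compare one setting with the other and give no verdict on the harmonic treatment.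

This pair's own difference changes by 0.2 kcal/mol between the two settings, within the rule's 0.7 kcal/mol; and the benzyl member keeps the lower reaction energy from electronic energy to free energy.

How often such an estimate holds was counted on some computed cases of the class; for further cases it may hold less often.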